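Exam question: trace, bond by bond, the reaction of the two molecules below along its path, from the reactant end to the product end.

The reaction as drawn is `COC(=O)[C:4]#[N+:1][N-:8]C.CC(=O)[N:3]=[C:5]=[S:9]>>COC(=O)[c:4]1[n:1][n:8](C)/[c:5](=[N:3]\C(C)=O)[s:9]1`. As drawn, from left to right, this step is a 1,3-dipolar cycloaddition of a nitrile imine to an isothiocyanate.

At the reactant end, the molecule `COC(=O)[C:4]#[N+:1][N-:8]C` holds the chain C4, N1, N8. C4 carries the ester group and is triply bonded to N1, N1 carries the formal positive charge, and N8 carries the formal negative charge and a methyl group. The molecule `CC(=O)[N:3]=[C:5]=[S:9]` holds the chain N3, C5, S9: C5 is doubly bonded to both of its neighbours, and N3 carries an acetyl group. Here C4 and S9 stand in different molecules, and so do N8 and C5.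

The drawn product holds a five-membered ring. Its ring atoms are C4, N1, N8, C5 and S9. Two bonds form: C4-S9 and N8-C5. They join the two molecules at both ends of the chain C4, N1, N8. S9-C5, double at the reactant end, drops to a single bond. C4-N1, which drops from a triple to a double bond, and N1-N8 both end up inside the ring. N3 stays outside it, drawn with a double bond to C5. In the drawing of the product the ester group still stands on C4, the methyl group on N8 and the acetyl group on N3.

What the atoms do between these two ends is the open matter, and it calls for the calculation. For the energies along the way, unless something else is named, barriers are counted from the complex of the two partners and given in electronic energy, in the gas phase, at B3LYP-D3(BJ)/def2-SVP. Bond orders are Wiberg bond orders in the IAO basis.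

Where does the transition state lie? 33% of the stretch of the path in which the bonds change lies before the transition state. The atoms to look at now are C4 and S9, then N8 and C5. 33% into the stretch of the path in which the bonds change, the electronic energy at B3LYP-D3(BJ)/def2-SVP in the gas phase stands at 13.0 kcal/mol above the complex of the two partners; C4-S9 is 2.42 Å long (bond order 0.30), N8-C5 is 2.41 Å long (0.19). The barrier to forming C4-S9 and N8-C5 comes out as a 13.0 kcal/mol barrier above the complex of the two partners, in electronic energy at B3LYP-D3(BJ)/def2-SVP in the gas phase, and beside it stands a 16.0 kcal/mol barrier above the complex of the two partners, in electronic energy at ωB97M-V/def2-TZVP//B3LYP-D3(BJ)/def2-SVP in the gas phase.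

How far have C4-S9 and N8-C5 come at the transition state? The two forming bonds have made 22% of their change in bond order at the transition state, on average: by that measure (under 40% early, over 60% late) it is early; where it lies on the way, in per cent of the stretch, is another measure.

Do C4-S9 and N8-C5 change together or one after the other? Along the path N8-C5 lags behind C4-S9. In numbers, C4-S9 reaches half of its change at 49% of the stretch of the path in which the bonds change, and N8-C5 reaches half of its change at 66% of that stretch. Along the path the bonds change in one stage.

C4-S9 and N8-C5 are again the bonds to look at. 98% into the stretch of the path in which the bonds change, the electronic energy at B3LYP-D3(BJ)/def2-SVP in the gas phase stands at 39.8 kcal/mol below the complex of the two partners; C4-S9 is 1.83 Å long (bond order 1.04), N8-C5 is 1.50 Å long (1.06). The point at 98% of that stretch is not the path's end: its energy stands 11.5 kcal/mol above the minimum at the product end of the path. The calculation gives a reaction energy of -51.3 kcal/mol between the minima at the two ends of the path, in electronic energy at B3LYP-D3(BJ)/def2-SVP in the gas phase. B3LYP-D3(BJ)/def2-SVP puts this step's reaction energy too high: on the same geometries ωB97M-V/def2-TZVP gives -60.7 kcal/mol.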